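The ring of atoms in which the bonds change has to be read from the reaction as drawn, `C/[CH:8]=[CH:5]/[CH2:7][O:6]/[CH:9]=[CH:3]\c1ccc([N+](=O)[O-])cc1>>C[C@@H:8]([CH:5]=[CH2:7])[C@@H:3](c1ccc([N+](=O)[O-])cc1)[CH:9]=[O:6]`: at the saddle point, six reacting atoms, C3, C9, O6, C7, C5 and C8, form it. The reactant itself is an open chain. C8 bears a methyl group and is double-bonded to C5; C5 is joined to C7, C7 to O6 and O6 to C9; C9 is double-bonded to C3, which carries the nitro-substituted benzene ring. Across the drawing, C3-C8 forms and O6-C7 breaks. C9-O6 rises to a double bond, which gives the aldehyde group of the product, and C7-C5 rises to a double bond as well. C3-C9 and C5-C8 each drop to a single bond.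

The step drawn here, read from left to right, is a Claisen-type [3,3]-sigmatropic rearrangement of an allyl vinyl or allyl aryl ether, sulfide or amine.

The saddle point and the minima on both sides were optimised at B3LYP-D3(BJ)/def2-SVP, and each other level named below is a single point on those structures. The shape of the saddle point is a boat: its six ring atoms lie roughly as in the boat form of cyclohexane, not as in its chair form. How high is the barrier of this step, how far does that number differ from level to level, and what does the reaction energy come to at each of them?

Unless something else is named, an energy here is an electronic energy at B3LYP-D3(BJ)/def2-SVP in the gas phase and a barrier is counted from the reactant at its lowest located minimum. For this rearrangement the calculation gives a 26.9 kcal/mol barrier in electronic energy above the reactant at its lowest located minimum at B3LYP-D3(BJ)/def2-SVP in the gas phase. A second basis set on the same functional yields a 26.0 kcal/mol barrier in electronic energy above the reactant at its lowest located minimum at B3LYP-D3(BJ)/def2-TZVP//B3LYP-D3(BJ)/def2-SVP in the gas phase. Another functional on the original basis set brings a 31.3 kcal/mol barrier in electronic energy above the reactant at its lowest located minimum at PBE0-D3(BJ)/def2-SVP//B3LYP-D3(BJ)/def2-SVP in the gas phase. A further functional on that basis set yields a 34.7 kcal/mol barrier in electronic energy above the reactant at its lowest located minimum at ωB97X-D/def2-SVP//B3LYP-D3(BJ)/def2-SVP in the gas phase. The last two single points share one functional across two basis sets, and the first of them comes to a 35.7 kcal/mol barrier in electronic energy above the reactant at its lowest located minimum at M06-2X/6-31G(d)//B3LYP-D3(BJ)/def2-SVP in the gas phase. Its partner comes to a 35.9 kcal/mol barrier in electronic energy above the reactant at its lowest located minimum at M06-2X/def2-TZVP//B3LYP-D3(BJ)/def2-SVP in the gas phase.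

The product end of the path is the next question. The structures of the original optimisation give a reaction energy that comes to -8.7 kcal/mol in electronic energy between the reactant and the product, each at its lowest located minimum at B3LYP-D3(BJ)/def2-SVP in the gas phase. The second basis set yields a reaction energy that comes to -8.2 kcal/mol in electronic energy between the reactant and the product, each at its lowest located minimum at B3LYP-D3(BJ)/def2-TZVP//B3LYP-D3(BJ)/def2-SVP in the gas phase. The next single point brings a reaction energy that comes to -9.8 kcal/mol in electronic energy between the reactant and the product, each at its lowest located minimum at PBE0-D3(BJ)/def2-SVP//B3LYP-D3(BJ)/def2-SVP in the gas phase. After it stands a reaction energy that comes to -12.4 kcal/mol in electronic energy between the reactant and the product, each at its lowest located minimum at ωB97X-D/def2-SVP//B3LYP-D3(BJ)/def2-SVP in the gas phase. The final pair opens with a reaction energy that comes to -10.6 kcal/mol in electronic energy between the reactant and the product, each at its lowest located minimum at M06-2X/6-31G(d)//B3LYP-D3(BJ)/def2-SVP in the gas phase. It closes with a reaction energy that comes to -9.4 kcal/mol in electronic energy between the reactant and the product, each at its lowest located minimum at M06-2X/def2-TZVP//B3LYP-D3(BJ)/def2-SVP in the gas phase.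

What remains is the distance of each barrier from the one at the level of the geometry. Taken in the same order as before, with B3LYP-D3(BJ)/def2-SVP as the reference, B3LYP-D3(BJ)/def2-TZVP//B3LYP-D3(BJ)/def2-SVP moves the barrier, counted from the reactant at its lowest located minimum, by no more than 0.9 kcal/mol, in electronic energy in the gas phase: the two values count as about the same. For the next level, with B3LYP-D3(BJ)/def2-SVP as the reference, PBE0-D3(BJ)/def2-SVP//B3LYP-D3(BJ)/def2-SVP gives a barrier, counted from the reactant at its lowest located minimum, that is 4.4 kcal/mol higher, in electronic energy in the gas phase. Next in line, with B3LYP-D3(BJ)/def2-SVP as the reference, ωB97X-D/def2-SVP//B3LYP-D3(BJ)/def2-SVP gives a barrier, counted from the reactant at its lowest located minimum, that is 7.8 kcal/mol higher, in electronic energy in the gas phase. In the final pair of single points, with B3LYP-D3(BJ)/def2-SVP as the reference, M06-2X/6-31G(d)//B3LYP-D3(BJ)/def2-SVP gives a barrier, counted from the reactant at its lowest located minimum, that is 8.8 kcal/mol higher, in electronic energy in the gas phase. For the second of that pair, with B3LYP-D3(BJ)/def2-SVP as the reference, M06-2X/def2-TZVP//B3LYP-D3(BJ)/def2-SVP gives a barrier, counted from the reactant at its lowest located minimum, that is 9.0 kcal/mol higher, in electronic energy in the gas phase.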